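How high is the barrier of this step, and what margin do I keep on a further step of its class?

Let us begin with what stands at the reacting atoms in the reaction as drawn: `N#CC[N+:3]([B-:1](F)(F)[CH2:9][CH:2]=[CH2:4])=[CH2:5]>>N#CC[N:3]([B:1](F)F)[CH2:5][CH2:4][CH:2]=[CH2:9]`.

The step drawn here, read from left to right, is a transfer of the allyl group from boron to the imine carbon within the adduct of an allylborane with an imine, over a ring of six, giving an aminoborane.

The reactant is a single molecule with a formal negative charge on B1 and a formal positive charge on N3. B1 bears two fluorine atoms and is bonded to N3 and to C9 of the allyl group. N3 bears a cyanomethyl group and is joined by a double bond to C5, a methylene end with two hydrogens. The allyl chain starts at the methylene carbon C9, passes through C2, which carries one hydrogen, and ends at the methylene end C4, joined to C2 by a double bond.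

Now to the bonds that change. C4-C5 forms, joining the two methylene ends, and C9-B1 breaks. C2-C9 rises to a double bond, while C4-C2 drops to a single bond, and N3-C5 drops to a single bond as well. The product, `[CH2:9]=[CH:2][CH2:4][CH2:5][N:3](CC#N)[B:1](F)F`, carries no formal charges: B1 is bonded to three atoms, and the new four-carbon chain on N3 ends in a terminal double bond between C2 and C9.

Measured from the reactant at its lowest located minimum, the two barriers share one level, B3LYP-D3(BJ)/def2-SVP, which also gave geometries and harmonic frequencies; the gas counts as ideal, 1 atm, 298.15 K; in this class one molecule passes through the saddle point. Three terms lead from the electronic barrier to the free energy of activation: zero-point energy, thermal enthalpy, and minus the temperature times the entropy, each as a change. This step's correction, +2.2 kcal/mol, is the barrier in free energy, 12.5 kcal/mol, less the electronic barrier, 10.3 kcal/mol. The corrections of 192 counted steps of the class have a median of +1.6 kcal/mol; four fifths lie from +1.0 kcal/mol to +2.4 kcal/mol; the step told here lies inside that range. An estimate for a further step of the class: its electronic barrier and 1.6 kcal/mol on top, give or take 0.8 kcal/mol; at least four counted steps in five bear that out. Applied here the rule yields 11.9 kcal/mol, the calculation 12.5 kcal/mol; that leaves 0.6 kcal/mol, which is inside the margin. The path computed for this step runs through the boat saddle point.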